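Notes on one step, drawn with labels: `c1(C(=O)N(C[C@:6](OCC(F)(F)F)([NH+:8]2CCCC2)[O-:5])C2CCCC2)c(ccc(Cl)c1)S.[O:10]=[c:3]1cccc[nH:11]1>>FC(F)(F)CO[C@@:6]([OH:5])(CN(C(c1c(ccc(Cl)c1)S)=O)C1CCCC1)[N:8]1CCCC1.c1ccc[n:11][c:3]1[OH:10]`.

The forecaster thought of the pyridone as a shuttle working on both ends of the substrate at once. It reasoned that the charges separated on C6 would be very unfavourable in the gas phase. The forecaster pictured a strongly basic oxyanion held next to an acidic ammonium. The trifluoroethoxy group was thought to tame this only partly. The forecaster expected H11 to be strongly drawn towards O5 in the reactant, with N11-H11 stretched. The forecaster assumed a concerted but asynchronous motion. The transfer to O5 should run in front, because O5 should be the most basic site. That transfer should build negative charge on the pyridone unit, which should make O10 basic enough to pull H8 from N8. At the transition state H11 should sit past or near the midpoint, and N11-H11 should be stretched to match. H8 should only have begun to move, and N8-H8 should be only modestly stretched. The forecaster judged the barrier to be mostly the cost of shifting light protons over short contacts and of briefly forming an ion-pair-like arrangement.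

Back to what the drawing itself shows. In the substrate C6 carries four groups: O5 with its negative charge, the trifluoroethoxy oxygen, N8 and a methylene group. N8 sits in a five-membered saturated ring, bears H8 and carries the positive charge. Both charged atoms are bonded directly to C6. The methylene group links C6 to an amide nitrogen, and that nitrogen also bears a cyclopentyl ring and a benzoyl group. The benzene ring of that group has a chlorine and a sulfanyl group. The pyridone has H11 on the ring nitrogen N11 and O10 doubly bonded to C3. Two bonds form, O5-H11 and H8-O10. Two bonds break, N8-H8 and N11-H11. Each partner gives up one hydrogen and takes up another: the substrate loses H8 and gains H11, the pyridone loses H11 and gains H8. In the drawn product the adduct carries no formal charges, and N8 no longer bears a hydrogen. On the other side N11 has no hydrogen, O10 carries the former H8, and O10-C3 turns into a single bond.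

What happens here is a proton relay via 2-pyridone which converts a zwitterionic tetrahedral adduct into the neutral form.

OrbMol v2 (a neural network potential) gave both energies and geometries.

Gas-phase electronic energy is meant, measured from the path's first minimum; at the start of the path the molecules lie together as a single complex.

Now the energies. The balance of the step is a reaction energy of -2.3 kcal/mol between the two end minima, where the products stay together as one complex. The climb itself has a barrier that comes to 4.3 kcal/mol. The blind forecast of 3.0 kcal/mol for the barrier was 1.3 kcal/mol too low. Only one starting conformer and arrangement of the partners was followed.

Next, the two new bonds at the transition state. H8-O10 in the transition state, 1.44 Å, is longer than O5-H11, 1.16 Å. The new bonds come out as O5-H11 at 0.99 Å at the path's product end and H8-O10 at 1.00 Å at the path's product end.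

How far each bond has changed comes next. GFN2-xTB gave the bond orders, of Wiberg's kind. The saddle point has O5-H11 with a bond order of 0.49 in the transition structure and H8-O10 with a bond order of 0.23. The two bonds that break appear as N8-H8 with a bond order of 0.66 and N11-H11 with a bond order of 0.38. The carbon-oxygen side of the picture has O5-C6 with a bond order of 1.13 and O10-C3 with a bond order of 1.37.

Now the lengths of the bonds that break. The ammonium side has an N8-H8 distance of 1.05 Å at the reactant end and N8-H8 at 1.12 Å in the transition structure. The guess of 1.15 Å for N8-H8 turned out 0.03 Å too long. The pyridone side has N11-H11 of length 1.05 Å at the start of the path and N11-H11 at 1.34 Å at the transition state. The guess of 1.35 Å for N11-H11 lay 0.01 Å too long. The potential approximates ωB97M-V with def2-TZVPD. To agree with DFT on like steps, the energy of the saddle point was lowered by three tenths of a kcal/mol. Zero-point energy is left out of the electronic energies, and a hydrogen moves in this step.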